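I begin at the reactant end of the path, with the two molecules as drawn. The step reads `C/[CH:1]=[N+:8](/C)[O-:6].C[C:2]#[C:7]c1cccnc1>>C[C@H:1]1[N:8](C)[O:6][C:7](c2cccnc2)=[C:2]1C`. As drawn, from left to right, this step is a 1,3-dipolar cycloaddition of a nitrone to an alkyne. I take the left side apart. In `C/[CH:1]=[N+:8](/C)[O-:6]`, C1 is doubly bonded to N8. C1 carries one methyl group and one hydrogen. N8 carries a methyl group of its own and O6, and the formal charges sit there: plus on N8, minus on O6. In `C[C:2]#[C:7]c1cccnc1`, C2 and C7 share a triple bond. C2 carries a methyl group. C7 carries the pyridine ring.

Now the right side. The product holds a five-membered ring. Walking round it, I meet C1, N8, O6, C7 and C2, and then C1 again. Two bonds must form: C1-C2 and O6-C7. C1-N8 drops to a single bond. C2-C7 is triple on the left and double on the right. N8 and O6 stay joined, and both formal charges are gone on the right. The pyridine ring stays on C7, and each methyl group stays on its atom.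

That settles the bonds. Now I want numbers along the path, and I must fix what they mean. Unless the sentence names something else, read every energy as electronic energy at B3LYP-D3(BJ)/def2-SVP in the gas phase and every barrier as measured from the complex of the two partners. For the bonds, the charges are IAO charges and the bond orders are of Wiberg's kind, in the IAO basis. Along the path the bonds change in one stage.

I watch two pairs of atoms: C1 with C2, and O6 with C7. 23% into the stretch of the path in which the bonds change, the electronic energy at B3LYP-D3(BJ)/def2-SVP in the gas phase stands at 17.0 kcal/mol above the complex of the two partners; C1-C2 is 2.41 Å long (bond order 0.15), O6-C7 is 2.33 Å long (0.14).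

Where does the transition state lie? 40% of the stretch of the path in which the bonds change lies before the transition state. Judged by how far the bond changes have come at the transition state, 31% on average (under 40% early, over 60% late), the transition state is early; the per cent of the stretch says where it lies on the way, which is another measure.

How high is that saddle point? The calculation puts the climb at a 19.8 kcal/mol barrier above the complex of the two partners, in electronic energy at B3LYP-D3(BJ)/def2-SVP in the gas phase. Beside it I set a 22.6 kcal/mol barrier above the complex of the two partners, in electronic energy at ωB97M-V/def2-TZVP//B3LYP-D3(BJ)/def2-SVP in the gas phase.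

I cross to the other side of the saddle point and return to C1-C2 and O6-C7. 97% into the stretch of the path in which the bonds change, the electronic energy at B3LYP-D3(BJ)/def2-SVP in the gas phase stands at 21.5 kcal/mol below the complex of the two partners; C1-C2 is 1.55 Å long (bond order 0.95), O6-C7 is 1.51 Å long (0.92). The path goes on beyond the point at 97% of that stretch: the energy there is still 14.3 kcal/mol above the minimum at the product end of the path. For the whole step the calculation gives a -35.8 kcal/mol reaction energy between the minima at the two ends of the path, in electronic energy at B3LYP-D3(BJ)/def2-SVP in the gas phase.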